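`C[C:9](C)=[N:1]/[C:8](N)=[C:5](/C)O`

What does one hydroxy group on C5 do to the barrier of this ring closure?

The hydroxy member as drawn: `C[C:9](C)=[N:1]/[C:8](N)=[C:5](/C)O>>C[C:9]1(C)[N:1]2[C:8]1(N)[C:5]2(C)O`. The hydrogen member as drawn: `C[C:9](C)=[N:1]/[C:8](N)=[CH:5]/C>>C[C:9]1(C)[N:1]2[C:8]1(N)[CH:5]2C`. In the hydroxy reactant, C5 carries a methyl group and the hydroxy group and is double-bonded to C8. C8 also bears an amino group and N1, and N1 is double-bonded to C9, a carbon with two methyl groups. The one difference between the two members is on C5: hydroxy in one, hydrogen in the other. Two bonds form, C8-C9 and C5-N1. C8-C5 drops to a single bond, and C9-N1 drops to a single bond. In the product, N1 is bonded to C5, C8 and C9, and the skeleton is two three-membered rings sharing an edge. C5 gains a bond to N1, so the varied group sits directly on a reacting atom.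

Open questions: does the barrier move, and by how much? What happens around C5 at the transition state?

A note for later: unless something else is named, an energy here is an electronic energy at ωB97M-V/def2-TZVP on geometries from B3LYP-D3(BJ)/def2-SVP in the gas phase, and a barrier is counted from the minimum at the reactant end of the path. On the barrier itself, going from the hydrogen member to the hydroxy member lowers the barrier in electronic energy above the minimum at the reactant end of the path at ωB97M-V/def2-TZVP//B3LYP-D3(BJ)/def2-SVP in the gas phase by 12.8 kcal/mol, from 68.6 kcal/mol to 55.8 kcal/mol.

Now the transition states. The group stands on C5. The next bond to ask about is C5-N1. For everything from here on, the bond orders are of Wiberg's kind, in the IAO basis and the charges are IAO charges, at B3LYP-D3(BJ)/def2-SVP. How far has C5-N1 come in each member? The share of its change in bond order that C5-N1 has made at the transition state of the hydrogen member, 44%, is larger than that at the transition state of the hydroxy member, 33%.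

The other new bond, C8-C9, is the next to look at. The two members are about the same in the share of its change in bond order that C8-C9 has made and the charge on C9, all at the transition state. How do the two new bonds stand against each other inside each member? C8-C9 is further along than C5-N1 at the transition state of the hydroxy member, and C8-C9 is further along than C5-N1 at the transition state of the hydrogen member. Where do the saddle points lie on the path? The transition state is central in both members.

What sits on the reacting atoms? At C5, the charge on C5 at the transition state of the hydroxy member, 0.29 e, is more positive than that at the transition state of the hydrogen member, -0.04 e. At N1, the charge on N1 at the transition state of the hydrogen member, -0.43 e, is more positive than that at the transition state of the hydroxy member, -0.49 e. At C8, the charge on C8 at the transition state of the hydroxy member, 0.15 e, is more negative than that at the transition state of the hydrogen member, 0.18 e.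

Where does the step end? The reaction energy in electronic energy between the minima at the two ends of the path at ωB97M-V/def2-TZVP//B3LYP-D3(BJ)/def2-SVP in the gas phase for the hydroxy member, 18.4 kcal/mol, is lower than that for the hydrogen member, 29.0 kcal/mol.

For comparison, the hydroxy member has a barrier of 58.5 kcal/mol in electronic energy above the minimum at the reactant end of the path at B3LYP-D3(BJ)/def2-SVP in the gas phase for the hydroxy member. The hydrogen member has a barrier of 69.6 kcal/mol in electronic energy above the minimum at the reactant end of the path at B3LYP-D3(BJ)/def2-SVP in the gas phase for the hydrogen member.

Does the barrier go along with how far C5-N1 has come at the transition state?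

In this pair the lower barrier in electronic energy above the minimum at the reactant end of the path at ωB97M-V/def2-TZVP//B3LYP-D3(BJ)/def2-SVP in the gas phase goes with the smaller share of its change in bond order that C5-N1 has made at the transition state.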